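Here are the bonds you have to deal with in `FC(F)(F)[C:2]([O:8][CH2:9][C:3](C1CCC1)=[CH2:6])=[NH:7]>>FC(F)(F)[C:2](=[O:8])[NH:7][CH2:6][C:3](C1CCC1)=[CH2:9]`: N7-C6 has to form and O8-C9 has to break. What else changes? Look at the reactant, `[CH2:6]=[C:3]([CH2:9][O:8][C:2](=[NH:7])C(F)(F)F)C1CCC1`. O8 joins C2 to C9. C2 also carries the trifluoromethyl group and a double bond to N7. C9 is a methylene group bonded to C3, and C3 carries a four-membered carbon ring and a double bond to the methylene end C6. Now look at the product, `[CH2:9]=[C:3]([CH2:6][NH:7][C:2](=[O:8])C(F)(F)F)C1CCC1`. N7 is bonded to both C2 and C6, C2 has a double bond to O8, and the carbon-carbon double bond now joins C3 to C9. In the same step, then, C2-O8 rises to a double bond, N7-C2 drops to a single bond, C3-C6 drops to a single bond and C9-C3 rises to a double bond. As drawn, from left to right, this step is a [3,3]-sigmatropic rearrangement of an allylic imidate to an amide (the Overman type).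

Where does the geometry come from? The saddle point and the minima on both sides were optimised at B3LYP-D3(BJ)/def2-SVP in gas phase. At that saddle point the reacting atoms form a ring of six atoms, and its shape is a chair. Every other level you will meet here is a single point on those geometries. So you have two questions for this one saddle point. What does each level do to the barrier, and how high is the barrier at each?

Unless something else is named, barriers are counted from the reactant at its lowest located minimum and given in electronic energy, in the gas phase, at B3LYP-D3(BJ)/def2-SVP.

Take the shifts one at a time, beginning with the dispersion term. At B3LYP-D3(BJ)/def2-SVP, in electronic energy, the D3(BJ) dispersion term lowers the barrier, counted from the reactant at its lowest located minimum, by 3.4 kcal/mol. What about a different name altogether? With B3LYP-D3(BJ)/def2-SVP as the reference, M06-2X/6-31G(d)//B3LYP-D3(BJ)/def2-SVP gives a barrier, counted from the reactant at its lowest located minimum, that is 7.0 kcal/mol higher, in electronic energy in the gas phase. And the remaining name on your list? With B3LYP-D3(BJ)/def2-SVP as the reference, ωB97M-V/def2-TZVP//B3LYP-D3(BJ)/def2-SVP gives a barrier, counted from the reactant at its lowest located minimum, that is 5.4 kcal/mol higher, in electronic energy in the gas phase.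

And the barriers themselves? Keep the same order. You start from a barrier of 32.4 kcal/mol in electronic energy above the reactant at its lowest located minimum at B3LYP-D3(BJ)/def2-SVP in the gas phase. Next in the row stands a barrier of 35.8 kcal/mol in electronic energy above the reactant at its lowest located minimum at B3LYP/def2-SVP//B3LYP-D3(BJ)/def2-SVP in the gas phase. Then comes a barrier of 39.4 kcal/mol in electronic energy above the reactant at its lowest located minimum at M06-2X/6-31G(d)//B3LYP-D3(BJ)/def2-SVP in the gas phase. The row ends with a barrier of 37.8 kcal/mol in electronic energy above the reactant at its lowest located minimum at ωB97M-V/def2-TZVP//B3LYP-D3(BJ)/def2-SVP in the gas phase.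

Now turn to the two ends of the path. What does the product come to against the reactant? Go through the levels in the same order again. You begin with a reaction energy that comes to -20.5 kcal/mol in electronic energy between the reactant and the product, each at its lowest located minimum at B3LYP-D3(BJ)/def2-SVP in the gas phase. Next in the row stands a reaction energy that comes to -18.9 kcal/mol in electronic energy between the reactant and the product, each at its lowest located minimum at B3LYP/def2-SVP//B3LYP-D3(BJ)/def2-SVP in the gas phase. Then comes a reaction energy that comes to -17.6 kcal/mol in electronic energy between the reactant and the product, each at its lowest located minimum at M06-2X/6-31G(d)//B3LYP-D3(BJ)/def2-SVP in the gas phase. The row ends with a reaction energy that comes to -17.5 kcal/mol in electronic energy between the reactant and the product, each at its lowest located minimum at ωB97M-V/def2-TZVP//B3LYP-D3(BJ)/def2-SVP in the gas phase.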